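Notes on one step, for later. The forecaster saw the structures, the bonds that change and what was asked, and it saw none of the calculated numbers. The step as drawn: `c1c(ccc(c1)-n1c2[c:8]([O-:5])c(c([nH]c2cc1Cl)=O)-c1ccccc1)CC.[CH3:2][Cl:3]>>CCc1ccc(-n2c3[c:8](c(c(=O)[nH]c3cc2Cl)-c2ccccc2)[O:5][CH3:2])cc1.[Cl-:3]`. The drawing shows a displacement of halide from an alkyl halide by an aryloxide.

Reading the left side: O5 carries the negative charge and is bonded to C8 of the fused ring system, and a neighbour of C8 bears a phenyl group. The same ring holds a carbonyl group and a ring nitrogen with its hydrogen; the fused ring holds a chlorine and a nitrogen that bears an ethylphenyl group. The chloromethane offers C2, a methyl carbon bonded to Cl3. On the right, O5-C2 forms, C2-Cl3 breaks, and the chlorine leaves as chloride.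

The forecaster pictured a backside displacement at C2 by O5. The forecaster thought the barrier would get no help from the energy of association. It judged O5 a weak nucleophile. The forecaster reasoned that the charge on O5 would be shared through C8 with the ring carbonyl and the fused ring system. Such a large anion should hold its charge well, and it should be less eager than a plain phenoxide. The forecaster concluded that the barrier should be above that of phenoxide. At the saddle point O5-C2 was expected to stand clearly above its length in the product. A weak nucleophile should need more departure of the leaving group. The forecaster inferred that C2-Cl3 should lean to the long side.

Now to the calculation. A neural network potential named OrbMol v2 provided the energies and geometries. For what follows, barriers count from the two partners' complex, in gas-phase electronic energy, unless said otherwise.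

The height comes next. The step has a 20.8 kcal/mol barrier. The blind forecast of 22.0 kcal/mol for the barrier ended up 1.2 kcal/mol too high. A single starting conformer stands behind the barrier.

Then the bonding at the saddle point. GFN2-xTB provided the Wiberg bond orders and the charges. There the calculation reports a bond order of 0.48 for O5-C2 in the transition structure, a bond order of 0.36 for C2-Cl3 and a bond order of 1.27 for C8-O5. The same saddle point shows an angle O5-C2-Cl3 of 177° at the saddle. The substrate has given up charge at the saddle point, and the chloromethane has taken up charge at the saddle point.

Last, the lengths of the two changing bonds. The computed structures place C2-Cl3 at 1.81 Å at the start of the path, then C2-Cl3 at 2.39 Å at the saddle. On the bond to chlorine, the guess of 2.20 Å for C2-Cl3 ended up 0.19 Å too short. For the bond to oxygen, the optimised structures have O5-C2 measuring 1.45 Å at the path's product end and O5-C2 at 1.89 Å in the transition structure. The guess of 1.95 Å for O5-C2 turned out 0.06 Å too long. The potential was trained to match ωB97M-V/def2-TZVPD.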